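Student: How high is the barrier when the imine carbon shifts from the quaternary carbon to the alkyne terminus, and what does the transition state look like?

Tutor: Let me begin with a forecaster who saw only the drawn structures. The forecaster pictured the imine carbon sliding over the short carbon span as a single event. It reasoned that a shift of this kind has no good orbital match for an easy closed-shell transition state. The forecaster pictured a partly detached imine fragment sitting between the two termini, and it thought that the transition state would carry diradical character. The barrier was therefore expected to be high. The forecaster thought that the imine group would ease it somewhat, because the partly detached carbon could spread spin onto nitrogen. The two methyl groups were expected to help as well by stabilising the developing allene terminus. On the geometry, the forecaster argued that the bridging arrangement would force the migrating carbon over the middle of the three-carbon unit. It judged that the reaction would be roughly thermoneutral to mildly exothermic, so the transition state should be central. Both partial bonds were expected to be long and nearly equal. The breaking one was expected to be a little shorter than the forming one, because the forecaster thought that the quaternary carbon would grip the migrating carbon slightly more tightly.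

Now the structures themselves. The reactant is `[H]/N=[C:5](/C)[C:8](C)(C)[C:2]#[CH:6]` and the product is `[H]/N=[C:5](/C)[CH:6]=[C:2]=[C:8](C)C`. In the reactant the imine carbon C5 is bonded to C8, which carries two methyl groups and the alkyne carbon C2. C2 is triply bonded to the terminal carbon C6. Between reactant and product, C5-C8 breaks and C5-C6 forms. C6-C2 drops to a double bond, and C8-C2 rises to a double bond, so the product is an allene with C2 at its middle. The reacting atoms C5, C8, C2 and C6 make a ring of four atoms at the transition state.

The geometry of the saddle point comes next. The calculation gives C5-C8 at 2.24 Å and C5-C6 at 2.17 Å at the transition state. The forecaster's guess that the breaking bond would be a little shorter than the forming one does not hold. For the electronic side a convention is needed: charges are IAO charges and bond orders are Wiberg bond orders in the IAO basis, at B3LYP-D3(BJ)/def2-SVP on the data set's geometries. The calculation finds C5-C8 with a bond order of 0.26 at the transition state and C5-C6 with a bond order of 0.27. In the carbon chain it gives C6-C2 with a bond order of 2.22 and C8-C2 with a bond order of 1.31. On how far each of the two sigma bonds has changed: C5-C8 stands at 74% of its change in bond order, and C5-C6 stands at 27% of its change in bond order. For the pair as a whole, on average the two forming and breaking bonds stand at 51% of their change in bond order. The migrating carbon and its new partner carry a charge of 0.32 e on C5 and a charge of -0.35 e on C6.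

That brings us to your question about height. A word on the energies: what follows is electronic energy at B3LYP-D3/TZVP in the gas phase wherever nothing else is named, with each barrier counted from the reactant as the data set optimised it on its own. The RGD1 data set gives the energies, at B3LYP-D3/TZVP; ours, on the set's geometries, are the bond orders and charges, at B3LYP-D3(BJ)/def2-SVP; the set assigned the saddle point to this reaction with a trained classifier, and it reports no path followed from it at a DFT level. The data set lists this step in the opposite direction: the side told here as the reactant is the one that it lists as the product, and the barrier told here is counted from the data set's own energies of the saddle point and of that side. The calculation gives a barrier in electronic energy at B3LYP-D3/TZVP in the gas phase (above the reactant as the data set optimised it on its own) that comes to 70.4 kcal/mol. Between the two sides it gives a -12.6 kcal/mol reaction energy in electronic energy at B3LYP-D3/TZVP in the gas phase (between the molecules of the two sides, each as the data set optimised it on its own). For the way back it gives a reverse barrier of 83.0 kcal/mol in electronic energy at B3LYP-D3/TZVP in the gas phase (above the product as the data set optimised it on its own).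

Now the verdicts, item by item. On the barrier: the blind forecast of 47.0 kcal/mol for the barrier in electronic energy at B3LYP-D3/TZVP in the gas phase (above the reactant as the data set optimised it on its own) was 23.4 kcal/mol too low. On the breaking bond: the blind forecast of 2.10 Å for C5-C8 at the transition state was 0.14 Å too short, which counts as a hit. On the forming bond: the forecast of 2.15 Å for C5-C6 was 0.02 Å too short, which counts as a hit. On the position of the saddle point: the blind forecast that the transition state would be central holds: the saddle point is central.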